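Student: What actually happens, bond by bond, when this diazo compound meets this alkyne?

Tutor: Two new bonds have to be made in `C[C:6](C)=[N+:3]=[N-:9].C[C:8]#[C:1]C1CCC1>>C[C:6]1(C)[N:3]=[N:9][C:1](C2CCC2)=[C:8]1C`: C6-C8 and N9-C1. No bond has to break outright. Take the left-hand side one partner at a time. One partner is `C[C:6](C)=[N+:3]=[N-:9]`. C6 carries two methyl groups and is double-bonded to N3, and N3, with a formal plus charge, is double-bonded to N9, with a formal minus charge. N3 stands between C6 and N9, so C6 and N9 are the two ends of a three-atom chain. The other partner is `C[C:8]#[C:1]C1CCC1`: C8 carries a methyl group, C1 carries the cyclobutyl ring, and C8 and C1 are joined by a triple bond.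

Now the right-hand side, `C[C:6]1(C)[N:3]=[N:9][C:1](C2CCC2)=[C:8]1C`. C6 has bonded to C8 and N9 to C1, so C6, N3, N9, C1 and C8 close a ring of five atoms. C6-N3 drops to a single bond and C8-C1 drops to a double bond. The formal charges are gone. The methyl groups and the cyclobutyl ring stand where they stood, on C6, C8 and C1.

The step drawn here, read from left to right, is a 1,3-dipolar cycloaddition of a diazo compound to an alkyne. The path runs in one stage.

To follow this along the path, we need two conventions. By bond order is meant the Wiberg bond order in the IAO basis. The setting, unless another is named: electronic energy, B3LYP-D3(BJ)/def2-SVP, the gas phase, with a barrier measured from the complex of the two partners.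

Now walk along the path from the left-hand side. Look at C6 with C8 and N9 with C1: once 25% of the stretch of the path in which the bonds change lies behind, the electronic energy at B3LYP-D3(BJ)/def2-SVP in the gas phase has come to 18.4 kcal/mol above the complex of the two partners; C6-C8 measures 2.38 Å (bond order 0.20), N9-C1 measures 2.36 Å (0.19).

Where does the transition state lie? The transition state is reached at 31% of the stretch of the path in which the bonds change.

How high is it? Its height comes out as an 18.8 kcal/mol barrier above the complex of the two partners, in electronic energy at B3LYP-D3(BJ)/def2-SVP in the gas phase, and as a 20.2 kcal/mol barrier above the complex of the two partners, in electronic energy at ωB97M-V/def2-TZVP//B3LYP-D3(BJ)/def2-SVP in the gas phase.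

How far have the forming bonds come by then, counted in bond order? The two forming bonds have made 25% of their change in bond order at the transition state, on average: by that measure (under 40% early, over 60% late) it is early; where it lies on the way, in per cent of the stretch, is another measure.

Move on along the path and look again at the pairs C6-C8 and N9-C1: once 49% of the stretch of the path in which the bonds change lies behind, the electronic energy at B3LYP-D3(BJ)/def2-SVP in the gas phase has come to 13.7 kcal/mol above the complex of the two partners; C6-C8 measures 2.09 Å (bond order 0.53), N9-C1 measures 2.12 Å (0.47).

At 49% of that stretch the path is not yet at its end: the energy there lies 61.4 kcal/mol above the minimum at the product end of the path. For the whole step, the calculation gives a reaction energy that comes to -47.7 kcal/mol between the minima at the two ends of the path, in electronic energy at B3LYP-D3(BJ)/def2-SVP in the gas phase.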